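What happens to the barrier of this ring closure when the aldehyde partner carries a 3-pyridyl group in place of a fluoro group?

Let us start with the drawing, which holds a good deal. The 3-pyridyl member is `C/[CH:3]=[CH:8]/[CH:2]=[CH:1]/Cl.c1cncc(C[CH:7]=[O:6])c1>>C[C@H:3]1[CH:8]=[CH:2][C@@H:1](Cl)[O:6][C@@H:7]1Cc1cccnc1`. In the diene `C/[CH:3]=[CH:8]/[CH:2]=[CH:1]/Cl`, chlorine sits on C1 and a methyl group sits on C3. In the aldehyde `c1cncc(C[CH:7]=[O:6])c1`, C7 carries a methylene group, and the 3-pyridyl ring stands on that methylene. The fluoro member keeps the same diene and takes the aldehyde `FC[CH:7]=[O:6]`, with fluorine on the same methylene. The change therefore sits one atom away from C7, on a carbon that gains no new bond to either partner. The new bonds are C3-C7 and C1-O6. C8-C2 rises to a double bond, and C1-C2, C3-C8 and C7-O6 drop to single bonds. The product holds a ring of six atoms.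

Now think about what the drawing alone suggests. From these structures one would expect the fluorine to pull electron density through the bonds away from the carbonyl. The forecaster reasoned that this pull would lower the carbonyl orbital and make C7 more electrophilic. The forecaster argued that the 3-pyridyl group would pull less, with its ring nitrogen farther from the carbonyl. The aryl group should also stand in the way of C3 during the approach. The forecaster concluded that the fluoro member would have the lower barrier, and it guessed a size for the gap between the two.

The level is ωB97M-V/def2-TZVP//B3LYP-D3(BJ)/def2-SVP in the gas phase, the energies are given in electronic energy and a barrier is counted from the separated molecules, unless something else is named. The members are compared by their exo transition states, and the endo ones are left out. The blind forecast that the fluoro member would have the lower barrier does not hold: the barrier in electronic energy above the separated molecules at ωB97M-V/def2-TZVP//B3LYP-D3(BJ)/def2-SVP in the gas phase for the fluoro member, 25.7 kcal/mol, is higher than that for the 3-pyridyl member, 23.8 kcal/mol. On the size: the blind forecast of 2.0 kcal/mol for the gap by which the fluoro member would lie below the other, both barriers taken in electronic energy above the separated molecules at ωB97M-V/def2-TZVP//B3LYP-D3(BJ)/def2-SVP in the gas phase, came out 3.9 kcal/mol too large. In the calculation, the barrier in electronic energy above the separated molecules at ωB97M-V/def2-TZVP//B3LYP-D3(BJ)/def2-SVP in the gas phase of the 3-pyridyl member lies 1.9 kcal/mol below that of the fluoro member.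

Next, look at each transition state, one bond at a time. C3-C7 is the new bond at C7, the atom beside the change, and that is where to look. The optimised structures have a C3-C7 distance of 2.04 Å at the transition state of the 3-pyridyl member and a C3-C7 distance of 2.07 Å at the transition state of the fluoro member.

The other new bond is C1-O6, and here we need a scale for progress. Bond orders are Wiberg bond orders in the IAO basis, at B3LYP-D3(BJ)/def2-SVP. With that scale in hand, the two members are about the same in the C1-O6 distance, the mean share of their change in bond order that the two forming bonds have made and the synchronicity, all at the transition state. Within one member, at the transition state of the 3-pyridyl member, C1-O6 is less advanced than C3-C7. Along the path as a whole, the transition state is central in both members.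

Now we can ask where the step ends. The reaction energy in electronic energy between the separate, relaxed molecules of the two sides at ωB97M-V/def2-TZVP//B3LYP-D3(BJ)/def2-SVP in the gas phase for the fluoro member, -33.3 kcal/mol, and that for the 3-pyridyl member, -32.6 kcal/mol, are about the same.

Finally, the barrier in electronic energy above the separated molecules at B3LYP-D3(BJ)/def2-SVP in the gas phase for the fluoro member, 19.3 kcal/mol, is higher than that for the 3-pyridyl member, 18.2 kcal/mol.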